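The azide `C[N:1]=[N+:2]=[N-:3]` carries a methyl group on N1. N2 stands in the middle of the nitrogen chain and bears the formal positive charge, and N3 at the free end of the chain bears the formal negative charge. The alkyne `[CH:6]#[C:4]c1cccc(F)c1` has its triple bond between C4 and C6. C4 carries a benzene ring, which has a fluorine in the meta position relative to C4, and C6 carries a hydrogen.

Written with labels, the reaction is `C[N:1]=[N+:2]=[N-:3].Fc1cccc([C:4]#[CH:6])c1>>C[n:1]1[n:2][n:3][c:4](-c2cccc(F)c2)[cH:6]1`.

As drawn, from left to right, this step is a 1,3-dipolar cycloaddition of an azide to an alkyne.

The drawn product, `C[n:1]1[cH:6][c:4](-c2cccc(F)c2)[n:3][n:2]1`, holds a ring of five atoms: N1, N2, N3, C4 and C6. Two bonds form. The new bond N1-C6 joins the nitrogen with the methyl group to the carbon with the hydrogen, and the new bond N3-C4 joins the free end of the azide to the carbon with the benzene ring. N2 has N1 and N3 as its neighbours on both sides of the arrow, and C4 and C6 are neighbours on both sides as well. The methyl group stays on N1, and the benzene ring stays on C4, which now stands next to N3 in the ring.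

Energies and bond orders now come into play. The setting, unless another is named: electronic energy, B3LYP-D3(BJ)/def2-SVP, the gas phase, with a barrier measured from the complex of the two partners. Bond orders are Wiberg bond orders in the IAO basis and charges are IAO charges.

Two pairs of atoms carry the story: N1 with C6, and N3 with C4. 2% of the way along the stretch of the path in which the bonds change, the electronic energy at B3LYP-D3(BJ)/def2-SVP in the gas phase lies 14.0 kcal/mol above the complex of the two partners; N1-C6 measures 2.42 Å (bond order 0.08), N3-C4 measures 2.60 Å (0.06).

Where does the transition state lie on the path?

29% of the stretch of the path in which the bonds change lies before the transition state. The same four atoms, N1, C6, N3 and C4, are the ones to read at this spot. 29% of the way along the stretch of the path in which the bonds change, the electronic energy at B3LYP-D3(BJ)/def2-SVP in the gas phase lies 20.0 kcal/mol above the complex of the two partners; N1-C6 measures 2.13 Å (bond order 0.30), N3-C4 measures 2.28 Å (0.26).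

The point at 29% of that stretch is not the path's end: its energy stands 91.3 kcal/mol above the minimum at the product end of the path. The calculation finds a reaction energy that comes to -71.3 kcal/mol between the minima at the two ends of the path, in electronic energy at B3LYP-D3(BJ)/def2-SVP in the gas phase.

How high is the barrier from the complex?

The climb comes out as a 20.0 kcal/mol barrier above the complex of the two partners, in electronic energy at B3LYP-D3(BJ)/def2-SVP in the gas phase, with a 23.8 kcal/mol barrier above the complex of the two partners, in electronic energy at ωB97M-V/def2-TZVP//B3LYP-D3(BJ)/def2-SVP in the gas phase right beside it.

How far have the two forming bonds come at the transition state?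

Early or late is judged here by the bond orders: on average the two forming bonds have come 21% of their way at the transition state (early under 40%, late over 60%), which makes it early; the place on the way, in per cent of the stretch, is a second measure. Along the path the bonds change in one stage.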